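On seeing the two structures, the forecaster pictured three changes bundled into one event. Partner A is `[O:7]=[N:5][OH:1]`, which bears O1, N5, O7 and H1, and partner B is `[O:11]=[CH:4][CH2:3][OH:9]`, which bears C3, C4, O9 and O11. As drawn, C3 carries O9 as a hydroxyl group, C4 carries O11 as an aldehyde oxygen, O1 bears H1, and N5 is bonded to both O1 and O7. In the product, N5 is bonded to C3, and C4 carries both O9 and O11, each with a hydrogen. The new bonds are C3-N5, C4-O9 and O11-H1, while C3-O9 and O1-H1 break and C4-O11 drops to a single bond.

The forecaster pictured O9 crossing from C3 to C4. It expected N5 to come in at C3 from the back. The forecaster reasoned that O9 would be a poor leaving group that could leave C3 only when captured at C4. It reasoned that C4 would become electrophilic enough only once O11 took up a proton, and that this proton would have to come across from O1. The forecaster judged that N5 would be a weak nucleophile with no activating group to help it at a saturated carbon. It expected charge to build at the carbons and at the oxygens, and it expected little to stabilise that charge. The forecaster concluded that nothing in the structures would make this step cheap.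

For the shape of the transition state, the forecaster argued that one carbon-oxygen bond would be traded for another and one oxygen-hydrogen bond for another. It expected the overall energy change to come close to balance. The forecaster reasoned that such a step should have its transition state roughly midway. It expected the forming C3-N5 and the breaking C3-O9 both to be clearly stretched there.

Now to the calculation. To fix the terms, barriers are counted from the complex of the two partners; unless something else is named they are given in electronic energy, in the gas phase, at M06-2X/def2-TZVP//B3LYP-D3(BJ)/def2-SVP. In the calculation, with the saddle point and the minima on both sides kept as optimised at B3LYP-D3(BJ)/def2-SVP, the barrier in electronic energy above the complex of the two partners in the gas phase comes to 48.5 kcal/mol at B3LYP-D3(BJ)/def2-SVP, 51.7 kcal/mol at ωB97M-V/def2-TZVP and 52.1 kcal/mol at M06-2X/def2-TZVP. The blind forecast of 58.0 kcal/mol for the barrier in electronic energy above the complex of the two partners at M06-2X/def2-TZVP//B3LYP-D3(BJ)/def2-SVP in the gas phase lies 5.9 kcal/mol over the calculated value. Over the whole step, the calculation has a reaction energy in electronic energy between the minima at the two ends of the path at M06-2X/def2-TZVP//B3LYP-D3(BJ)/def2-SVP in the gas phase that comes to -12.0 kcal/mol. At this level and between these minima, the step is more downhill than the near balance that the forecaster expected.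

Next comes the price paid by each partner. The electronic distortion energy of partner B at B3LYP-D3(BJ)/def2-SVP in the gas phase, 66.2 kcal/mol, is larger than that of partner A, 15.2 kcal/mol. Against that stands an electronic interaction energy of -40.6 kcal/mol between the two distorted partners at the transition state at B3LYP-D3(BJ)/def2-SVP in the gas phase.

Now the geometry, starting with the new bond to nitrogen. The optimised path has C3-N5 measuring 1.50 Å at the product end of the path and C3-N5 measuring 2.20 Å at the transition state. The forecast of 2.05 Å for C3-N5 is 0.15 Å shorter than the calculated value and counts as a hit. For the old bond to the hydroxyl oxygen, the computed structures have C3-O9 measuring 1.40 Å at the reactant end of the path and C3-O9 measuring 1.84 Å at the transition state. The forecast of 1.95 Å for C3-O9 is 0.11 Å longer than the calculated value and counts as a hit. The saddle point also carries C4-O9 measuring 1.63 Å, O11-H1 measuring 1.33 Å and O1-H1 measuring 1.13 Å.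

That leaves the question of how far each bond has come. By bond order is meant the Wiberg bond order in the IAO basis, by charge the IAO charge, at B3LYP-D3(BJ)/def2-SVP. At the saddle point, the bond order of C3-N5 at the transition state, 0.26, is smaller than that of C4-O9, 0.60. The nitrogen-oxygen and carbonyl bonds have a bond order of 1.25 for N5-O1 at the transition state, a bond order of 1.74 for N5-O7 and a bond order of 1.34 for C4-O11. Around O9, C4-O9 stands at 59% of its change in bond order, and C3-O9 stands at 54% of its change in bond order. For N5 and H1, C3-N5 stands at 29% of its change in bond order, O11-H1 stands at 33% of its change in bond order, and O1-H1 stands at 32% of its change in bond order. C3-N5, O11-H1 and O1-H1 are about equally far along at the transition state. At the transition state, C4-O9 is further along than C3-N5, and C3-O9 is further along than C3-N5 at the transition state. Along the path C4-O9 and C3-O9 change together, and along the path O11-H1 and O1-H1 change together. Along the path the bonds change in one stage. The several forming and breaking bonds have made 41% of their change in bond order on average at the transition state. The blind forecast that the transition state would be central holds: this is a central transition state.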